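Two bonds have to be made in `FC(F)(F)c1cccc([N:3]=[N+:5]=[N-:7])c1.C[C:1]#[C:2]Br>>C[c:1]1[n:7][n:5][n:3](-c2cccc(C(F)(F)F)c2)[c:2]1Br`: N3-C2 and N7-C1. No bond has to break outright.

Take the partners one at a time. In `C[C:1]#[C:2]Br`, a triple bond joins C1 and C2; C1 carries the methyl group and C2 carries the bromine. In `[N-:7]=[N+:5]=[N:3]c1cccc(C(F)(F)F)c1`, a chain of three nitrogens, N3, N5 and N7, is attached to a benzene ring through N3, and the same ring bears a trifluoromethyl group meta to that chain. The drawn charges sit on the chain: plus on N5, minus on N7.

Now the other side of the arrow. The product `C[c:1]1[n:7][n:5][n:3](-c2cccc(C(F)(F)F)c2)[c:2]1Br` has a five-membered ring of three nitrogens and two carbons. Walk round it and you meet C1, N7, N5, N3, C2 and then C1 again. The drawing fixes which way round the partners join: N3, with its benzene ring, ends up bonded to C2, the carbon with the bromine, and N7 ends up bonded to C1, the carbon with the methyl group. N5 and N7 stay joined, and so do C1 and C2, both pairs now drawn as ring bonds.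

The step drawn here, read from left to right, is a 1,3-dipolar cycloaddition of an azide to an alkyne.

A chemist looking at this drawing has a few plain questions. Where on the path does the transition state lie? How high is it? Do N3-C2 and N7-C1 change together, or one after the other?

Before any numbers, the conventions: barriers are counted from the complex of the two partners; unless something else is named they are given in electronic energy, in the gas phase, at B3LYP-D3(BJ)/def2-SVP. Also, bond orders are Wiberg bond orders in the IAO basis.

The thing to look at is the gap at each of the two new bonds. 2% into the stretch of the path in which the bonds change, the electronic energy at B3LYP-D3(BJ)/def2-SVP in the gas phase stands at 16.9 kcal/mol above the complex of the two partners; N3-C2 is 2.50 Å long (bond order 0.07), N7-C1 is 2.48 Å long (0.07).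

Next comes the top of the climb, and the question of where it lies. The transition state comes at 28% of the stretch of the path in which the bonds change, and judged by how far the bond changes have come, the transition state is early.

The height of that point is the number a synthetic chemist looks for when planning a reaction. Here the calculation gives a 22.9 kcal/mol barrier in electronic energy above the complex of the two partners at B3LYP-D3(BJ)/def2-SVP in the gas phase. Beside it stands a 26.6 kcal/mol barrier in electronic energy above the complex of the two partners at ωB97M-V/def2-TZVP//B3LYP-D3(BJ)/def2-SVP in the gas phase.

Now for the two new bonds, set against each other at the saddle point. At the transition state, N7-C1 and N3-C2 are about equally far along.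

Each new bond can also be read on its own over the stretch. N7-C1 reaches half of its change at 51% of the stretch of the path in which the bonds change, and N3-C2 reaches half of its change at 58% of that stretch. As for the shape of the profile, the path runs in one stage.

The same two bonds are worth one more look on the far side of the barrier, where the ring atoms are in view. 98% into the stretch of the path in which the bonds change, the electronic energy at B3LYP-D3(BJ)/def2-SVP in the gas phase stands at 44.8 kcal/mol below the complex of the two partners; N3-C2 is 1.46 Å long (bond order 1.13), N7-C1 is 1.39 Å long (1.26).

Note that the point at 98% of that stretch is not the path's end: its energy stands 17.9 kcal/mol above the minimum at the product end of the path. The whole step has a reaction energy of -62.7 kcal/mol in electronic energy between the minima at the two ends of the path at B3LYP-D3(BJ)/def2-SVP in the gas phase.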